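`C[N+:9](=[CH2:8])[CH-:1]/[CH:3]=[CH:4]/C>>C[N:9]1[CH2:8][C@@H:4](C)[CH:3]=[CH:1]1`

`C/[CH:4]=[CH:3]/[CH-:1][N+:9](c1ccc(C#N)cc1)=[CH2:8]>>C[C@H:4]1[CH2:8][N:9](c2ccc(C#N)cc2)[CH:1]=[CH:3]1`

The two reactions drawn here belong to one class: read from left to right, each is a 1,5-electrocyclisation of a C-vinyl azomethine ylide.

The one change between the two structures is the group on N9: the methyl member carries a methyl group there, the 4-cyanophenyl member a 4-cyanophenyl group, whose benzene ring is attached to N9 through one ring carbon and bears the cyano group on the ring carbon opposite. Everything else is common to both reactants. N9 carries a formal positive charge and is double-bonded to the methylene carbon C8. C1 carries a formal negative charge, is singly bonded to N9 and links it to C3. C3 is double-bonded to C4, and C4 bears a methyl group of its own, present in both members. In both reactions C8-C4 forms, and this new bond closes the ring through N9, C1 and C3. In the same step N9-C8 drops to a single bond, C3-C4 drops to a single bond, and C1-C3 rises to a double bond; no bond breaks. The changed group stands on N9, which is bonded directly to C8, one end of the new bond. Each product is a neutral dihydropyrrole: a five-membered ring with one nitrogen and one carbon-carbon double bond, the varied group staying on the ring nitrogen.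

The kind of energy and the medium stay the same throughout: electronic energy, in the gas phase; the energies at both levels rest on the geometries optimised at B3LYP-D3(BJ)/def2-SVP; the two barriers have the same kind of zero: the reactant at its lowest located minimum; no lower barrier is named where the two lie within 1.0 kcal/mol.

At B3LYP-D3(BJ)/def2-SVP the barrier is 11.5 kcal/mol for the methyl member and 8.4 kcal/mol for the 4-cyanophenyl member: the two lie 3.1 kcal/mol apart, and the 4-cyanophenyl member has the lower barrier.

At B3LYP-D3(BJ)/def2-TZVP one finds a barrier of 12.1 kcal/mol for the methyl member and of 8.9 kcal/mol for the 4-cyanophenyl member; the 4-cyanophenyl member's is the lower by 3.2 kcal/mol.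

With the change of level the methyl member's barrier moves by +0.6 kcal/mol and the 4-cyanophenyl member's by +0.5 kcal/mol; the gap, the 4-cyanophenyl member's barrier less the methyl member's, goes from -3.1 kcal/mol to -3.2 kcal/mol: a move of 0.1 kcal/mol.

Among 141 counted pairs that 99 reactions of the class form, 0.7 kcal/mol is the median size of a barrier's move and 0.2 kcal/mol that of a gap's; eight of ten gaps move by 0.4 kcal/mol or less; counted over the 72 pairs whose gap is called at B3LYP-D3(BJ)/def2-SVP: the same order at B3LYP-D3(BJ)/def2-TZVP in 64, the other order in none, too close to call in 8; the count takes in this pair too.

Should a further pair of this class come up, the gap at B3LYP-D3(BJ)/def2-TZVP is usually found within 0.4 kcal/mol of the gap at B3LYP-D3(BJ)/def2-SVP; a barrier by itself moves by 0.7 kcal/mol in the median, at least twice as far as a gap (0.2 kcal/mol); none of these numbers says how accurate either level is.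

Worked on this pair: a move of 0.1 kcal/mol, within the allowance of 0.4 kcal/mol; and the order stands: the lower barrier is the 4-cyanophenyl member's at B3LYP-D3(BJ)/def2-SVP and at B3LYP-D3(BJ)/def2-TZVP.

How often such an estimate holds was counted on some computed cases of the class; for further cases it may hold less often.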